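`Clc1ccccc1[C:6]#[N+:7][O-:2].COC(=O)[C:3]#[C:1]C(F)(F)F`

The bonds to make are C6-C3 and O2-C1, and both can be read off the reaction as drawn: `Clc1ccccc1[C:6]#[N+:7][O-:2].COC(=O)[C:3]#[C:1]C(F)(F)F>>COC(=O)[c:3]1[c:6](-c2ccccc2Cl)[n:7][o:2][c:1]1C(F)(F)F`.

The step drawn here, read from left to right, is a 1,3-dipolar cycloaddition of a nitrile oxide to an alkyne.

On the left stands the nitrile oxide. C6 is triple-bonded to N7, which carries the formal plus charge, and N7 is singly bonded to O2, which carries the formal minus charge. C6 also carries a benzene ring, with a chlorine on the ring carbon next to the point of attachment. The alkyne partner has its triple bond between C3 and C1, and neither of these carbons carries hydrogen. C3 bears a methyl ester group, joined through the carbonyl carbon, and C1 bears a trifluoromethyl group. On the right stands one neutral molecule, an isoxazole, with a ring of five atoms in the order C3, C6, N7, O2, C1. C6-C3 is a new bond, joining the carbon of the nitrile oxide to the alkyne carbon with the ester group. O2-C1 is a new bond, joining the oxygen to the alkyne carbon with the trifluoromethyl group. The carbon-nitrogen triple bond of the nitrile oxide is a double bond in the ring. The carbon-carbon triple bond of the alkyne is a double bond in the ring as well. The formal charges on N7 and O2 have no counterpart on the product side.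

The two levels differ in how the energy is computed, not in the structures: the geometries are those of B3LYP-D3(BJ)/def2-SVP; the energies are electronic, in the gas phase; each reaction energy is taken between the separate, relaxed molecules of the two sides. For this step the calculation gives a reaction energy of -84.1 kcal/mol at B3LYP-D3(BJ)/def2-SVP and of -76.3 kcal/mol at B3LYP-D3(BJ)/def2-TZVP, a shift of +7.8 kcal/mol. For this class (231 counted steps), the median shift is +6.5 kcal/mol and eight of ten fall between +5.4 kcal/mol and +7.7 kcal/mol; this step, one of those counted, lies over that span. For a further step in this class, the class's rule gives that step's reaction energy at B3LYP-D3(BJ)/def2-TZVP as the one at B3LYP-D3(BJ)/def2-SVP plus 6.5 kcal/mol; 1.2 kcal/mol is the margin, that span's farthest reach from its median; what the margin covers is the shift's spread among the counted steps, not the error of either level. For this step the rule yields -84.1 kcal/mol plus 6.5 kcal/mol, that is -77.6 kcal/mol, against -76.3 kcal/mol at B3LYP-D3(BJ)/def2-TZVP, a gap of 1.3 kcal/mol, outside the margin. With the geometries unchanged, a better level, ωB97M-V/def2-TZVP, gives this step a reaction energy of -88.6 kcal/mol.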